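What could a forecaster know from the drawing alone? It had the two structures, the bonds that change, the level, the medium and the question asked. It had no computed number. The reaction as drawn is `C/[CH:2]=[CH:7]/[CH:4]=[CH2:1].N#Cc1cccc([CH:8]=[O:6])c1>>C[C@@H:2]1[CH:7]=[CH:4][CH2:1][O:6][C@H:8]1c1cccc(C#N)c1`.

As drawn, from left to right, this step is a hetero-Diels-Alder reaction of a diene with a heterodienophile.

Partner A is `[CH2:1]=[CH:4]/[CH:7]=[CH:2]/C`, which bears C1, C2, C4 and C7, and partner B is `N#Cc1cccc([CH:8]=[O:6])c1`, which bears O6 and C8. C2 carries the methyl group, and C8 carries the aryl ring with its cyano group. Two bonds form, C2-C8 and C1-O6, and the ring of the product has six atoms. In the drawing, C2-C7, C4-C1 and C8-O6 drop to single bonds, and C7-C4 rises to a double bond.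

What would the forecaster make of this? It reasoned that an aldehyde would be a sluggish partner. It thought that the cyano group should lower the acceptor orbital of the carbonyl somewhat and that the methyl group should raise the donor orbital of the diene. Even so, the mismatch should be eased only in part. The forecaster assumed that joining two molecules into one ordered ring would carry a large entropy cost. Both burdens should land in the free-energy barrier. The forecaster reasoned that C8 would be the more electrophilic end, so C2-C8 should be the tighter of the two forming bonds. The oxygen end should be the poorer acceptor, and C1-O6 should stay the longer. Bond formation as a whole was expected to stand roughly midway, so the forecaster judged the transition state central.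

All of that has to be tested against the saddle point itself. Does one exist for a single event? The calculation locates one with a single imaginary frequency of 529i cm-1, and the path has a single stage. There the reacting atoms form a ring of six atoms, on the exo path.

How long is the new carbon-carbon bond at that point? The optimised structure has a C2-C8 distance of 2.17 Å at the transition state. The forecast of 2.08 Å for C2-C8 came out 0.09 Å too short, which counts as a hit.

And the carbon-oxygen bond? The saddle point shows a C1-O6 distance of 1.91 Å. The forecast of 2.35 Å for C1-O6 came out 0.44 Å too long.

For scale, the path ends with a C2-C8 distance of 1.55 Å at the product end of the path and a C1-O6 distance of 1.41 Å.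

How far have the two bonds really come? That question needs bond orders, and here the charges are IAO charges and the bond orders are of Wiberg's kind, in the IAO basis, at B3LYP-D3(BJ)/def2-SVP. The saddle point carries C2-C8 with a bond order of 0.41 at the transition state and C1-O6 with a bond order of 0.44. C2-C8 has covered 42% of the way to its product bond order, and C1-O6 has covered 45% of the way to its product bond order. On average the two forming bonds stand at 44% of their change in bond order, with a synchronicity of 0.97 at the transition state.

The diene skeleton needs checking too: the same structure has C7-C4 with a bond order of 1.45 at the transition state, C2-C7 with a bond order of 1.40 and C4-C1 with a bond order of 1.40. The carbonyl end has C8-O6 with a bond order of 1.39.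

What sort of transition state is this, then? The blind forecast that the transition state would be central holds: this is a central transition state.

That leaves the energies, and they need a convention before they mean anything: the setting, unless another is named: free energy (low modes after Grimme, 1 atm), ωB97M-V/def2-TZVP//B3LYP-D3(BJ)/def2-SVP, the gas phase, with a barrier measured from the separated molecules. What do the two ends of the path come to? The calculation returns a reaction energy that comes to -4.8 kcal/mol between the separate, relaxed molecules of the two sides, in free energy (low modes after Grimme, 1 atm) at ωB97M-V/def2-TZVP//B3LYP-D3(BJ)/def2-SVP in the gas phase.

What does it cost to bring the partners into the saddle-point shape, and what comes back from their contact? The 28.6 kcal/mol of electronic energy to distort partner A, the 12.6 kcal/mol of electronic energy to distort partner B and the electronic interaction energy of -20.2 kcal/mol between them add up to the barrier of 21.0 kcal/mol in electronic energy above the separated molecules at B3LYP-D3(BJ)/def2-SVP in the gas phase.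

That figure still leaves the free energy open, and a sceptic has to ask how much hangs on the method. Across the methods tried, one set of structures, the saddle point and the minima on both sides as optimised at B3LYP-D3(BJ)/def2-SVP, gives a barrier in free energy (low modes after Grimme, 1 atm) above the separated molecules in the gas phase of 37.1 kcal/mol at B3LYP-D3(BJ)/def2-SVP, 46.3 kcal/mol at B3LYP/6-31G(d), 38.9 kcal/mol at M06-2X/6-31G(d), 44.2 kcal/mol at ωB97X-D/def2-TZVP and 42.9 kcal/mol at ωB97M-V/def2-TZVP. The blind forecast of 33.0 kcal/mol for the barrier in free energy (low modes after Grimme, 1 atm) above the separated molecules at ωB97M-V/def2-TZVP//B3LYP-D3(BJ)/def2-SVP in the gas phase came out 9.9 kcal/mol too low.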